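`O=[C:1]1[CH:8]=[C:5](c2ccccc2)[C@H:9]1C1CC1>>O=[C:1]=[CH:8]/[C:5](c1ccccc1)=[CH:9]/C1CC1`

`O=[C:1]1[CH:8]=[C:5](c2ccccc2)[C@H:9]1C(F)(F)F>>O=[C:1]=[CH:8]/[C:5](c1ccccc1)=[CH:9]/C(F)(F)F`

The two reactions shown share their class: either one, taken from left to right as drawn, is an electrocyclic ring opening of a cyclobutenone to a vinylketene.

In both reactions the same atoms carry the change: C1, C8, C5 and C9. On each left-hand side stands a four-membered carbon ring that holds a ketone and one ring double bond. By label, C1 is the carbonyl carbon, C8 bears a hydrogen, C5 bears the phenyl group, and C9 bears a hydrogen and the varied group; C8-C5 is the ring double bond, and C9 is bonded to both C5 and C1. On each right-hand side stands an open chain, the vinylketene, and the ring is gone. C1-C9 breaks, and no bond forms between atoms that were unbonded on the left. C1-C8 rises to a double bond, which leaves C1 doubly bonded to both its oxygen and C8. C5-C9 rises to a double bond. C8-C5 drops to a single bond.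

One group separates the two reactions. The cyclopropyl member carries a three-membered carbon ring, attached through one of its carbons; the trifluoromethyl member carries a single carbon with three fluorine atoms. On the left-hand side this group sits directly on C9, an end of the bond that breaks. On the right-hand side it sits on the same atom, now an end of the C5-C9 double bond.

For both members the reaction energy is taken between the reactant and the product, each at its lowest located minimum, right-hand side less left-hand side; what is compared throughout is the reaction energy at B3LYP-D3(BJ)/def2-SVP in the gas phase; lower means more negative or less positive, and a lower member is named only where the two differ by more than 1.0 kcal/mol; the same structures, optimised at B3LYP-D3(BJ)/def2-SVP, are used for both kinds of energy, and the harmonic frequencies come from that level; each free energy is that of ideal gases at 1 atm and 298.15 K.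

The reaction energies in electronic energy are 0.0 kcal/mol (the cyclopropyl member) and 4.1 kcal/mol (the trifluoromethyl member): the cyclopropyl member is lower in reaction energy by 4.1 kcal/mol.

For the reaction energy in free energy the calculation returns -2.0 kcal/mol for the cyclopropyl member and 2.2 kcal/mol for the trifluoromethyl member: a difference of 4.2 kcal/mol, and the cyclopropyl member lies lower.

On paper, the trifluoromethyl member's reaction forwards and the cyclopropyl member's backwards add up to an exchange, whose energy is the trifluoromethyl member's reaction energy less the cyclopropyl member's.

On going from electronic energy to free energy the reaction energy of the cyclopropyl member shifts by -2.0 kcal/mol, the one of the trifluoromethyl member by -1.9 kcal/mol; with its sign, the difference is +4.1 kcal/mol before and +4.2 kcal/mol after the change, 0.1 kcal/mol apart.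

For this class the count runs over 275 pairs, which draw on 256 reactions: the median sizes are 2.0 kcal/mol for the shift of a reaction energy and 0.5 kcal/mol for the change of a difference; in eight pairs out of ten the change stays at 1.0 kcal/mol or less; a lower member is named in electronic energy in 198 pairs; in free energy that member stays lower in 188, gives way in none, and the call is too close in 10; that count includes this pair.

For one more pair from the class, estimate the difference in free energy by the one in electronic energy; eight times out of ten the two lie within 1.0 kcal/mol; the lower member stays the lower in 188 of 198 pairs that can be ranked; for a single reaction energy the median shift is 2.0 kcal/mol, two times the difference's 0.5 kcal/mol or more; the counts compare one setting with the other and give no verdict on the harmonic treatment.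

This pair's own difference changes by 0.1 kcal/mol between the two settings, within the rule's 1.0 kcal/mol; the cyclopropyl member stays the lower member, in electronic energy and in free energy.

How often such an estimate holds was counted on some computed cases of the class; for further cases it may hold less often.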